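Question: which bonds have to be made and broken in `C[C@H:7]1[CH:3]=[C:1](c2ccccc2F)[CH2:8][S:2]1(=O)=O>>C/[CH:7]=[CH:3]/[C:1](c1ccccc1F)=[CH2:8].O=[S:2]=O`, and what sits at each reacting atom?

As drawn, from left to right, this step is a cheletropic loss of sulfur dioxide from a 3-sulfolene to a diene.

Two bonds break: C7-S2 and C8-S2. These are the two bonds that hold sulfur in the ring, both single bonds from S2 to carbon. Three further bonds change their order along the chain of four carbons. C7-C3 rises to a double bond. C1-C8 rises to a double bond. C3-C1 drops to a single bond. No bond forms between atoms that are apart in the reactant: every change lies on a bond that the ring already has.

The reactant is a five-membered ring, read round as S2, C7, C3, C1 and C8. S2 carries two oxygen atoms, each doubly bonded, and both stay on S2 in the product. C7 is a stereocentre and bears a methyl group and one hydrogen. C3 bears one hydrogen and holds the one carbon-carbon double bond of the ring, shared with C1. C1 bears the aryl group, a phenyl ring with fluorine at an ortho position; none of the bonds in that ring is among the changes. C8 is a methylene group with two hydrogens, bonded to C1 and S2. C7 and C8 are the two saturated carbons of the ring, and they flank S2.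

Two molecules result. One is sulfur dioxide, with S2 free of carbon. The other is an open-chain diene: the stereocentre is gone, C7 keeps its methyl group on a double bond drawn trans, and C8 is a methylene end.

In this class one molecule passes through the saddle point; level, geometries and harmonic frequencies: B3LYP-D3(BJ)/def2-SVP; an ideal gas, 298.15 K, 1 atm; barriers count from the reactant at its lowest located minimum.

A Gibbs free energy of activation adds to the electronic barrier the changes in zero-point energy, thermal enthalpy and, times minus the temperature, entropy.

A correction of -3.1 kcal/mol leads from 19.8 kcal/mol in electronic energy to 16.7 kcal/mol in free energy.

By itself the entropy term is -1.4 kcal/mol: on one molecule's way to the saddle point, translation and nearly all rotation stay as they were.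

In the 488 reactions counted for this class the median correction is -2.6 kcal/mol, four in five from -3.3 kcal/mol to -1.8 kcal/mol; here it lies inside that range.

A margin of 0.8 kcal/mol around the electronic barrier less 2.6 kcal/mol took in at least four in five of these reactions: keep it for a further reaction.

Here: 17.2 kcal/mol with the median correction, 16.7 kcal/mol by the calculation: 0.5 kcal/mol apart, inside the margin. This step's electronic barrier is better taken from ωB97M-V/def2-TZVP, which on the same geometries gives 32.6 kcal/mol.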